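`COC(=O)[C:7]1=[C:10](c2ccccc2F)[N:5](C)[C:4](=[O:9])[C:1]1=[O:3]>>COC(=O)[C:7](/[C:10](c1ccccc1F)=[N:5]/C)=[C:1]=[O:3].[C-:4]#[O+:9]`

`CCO[C:10]1=[C:7](C(=O)OC)[C:1](=[O:3])[C:4](=[O:9])[N:5]1C>>CCO/[C:10]([C:7](C(=O)OC)=[C:1]=[O:3])=[N:5]\C.[C-:4]#[O+:9]`

The two reactions drawn here belong to one class: read from left to right, each is a loss of carbon monoxide from a pyrrole-2,3-dione to an imidoylketene.

The 2-fluorophenyl member and the ethoxy member share the same five-membered ring, built from C1, C4, N5, C10 and C7. In each reactant, C1 carries O3 and C4 carries O9 as adjacent carbonyl groups, N5 bears a methyl group, C7 bears a methyl ester, and C7 and C10 share the ring's carbon-carbon double bond. Two bonds break in both reactions, N5-C4 and C4-C1, and no pair of separate atoms becomes bonded. The ring opens and gives two products. One is carbon monoxide, made up of C4 and O9 and drawn with a triple bond between them. The other is an open-chain imidoylketene, in which N5-C10 rises to a double bond, C7-C10 drops to a single bond and C1-C7 rises to a double bond. C1 stands between C7 and O3 as the middle carbon of the ketene, and N5 is an imine nitrogen that keeps its methyl group. The one group that is changed stands on C10: a 2-fluorophenyl ring in the 2-fluorophenyl member and an ethoxy group, bound through its oxygen, in the ethoxy member. C10 keeps this group and both of its ring neighbours. It is directly bonded to N5, which loses C4, and it lies two bonds from C1.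

The geometries come from B3LYP-D3(BJ)/def2-SVP for both levels; the zero of both barriers is the reactant at its lowest located minimum; the numbers compared are electronic energies in the gas phase; which barrier is the lower is said only for gaps over 1.0 kcal/mol.

At B3LYP/def2-SVP, the 2-fluorophenyl member has a barrier of 46.3 kcal/mol and the ethoxy member one of 47.5 kcal/mol, a gap of 1.2 kcal/mol with the 2-fluorophenyl member as the lower.

The 2-fluorophenyl member's barrier stands at 45.4 kcal/mol and the ethoxy member's at 46.7 kcal/mol at B3LYP-D3(BJ)/def2-SVP: the 2-fluorophenyl member has the lower barrier, by 1.3 kcal/mol.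

From B3LYP/def2-SVP to B3LYP-D3(BJ)/def2-SVP the 2-fluorophenyl member's barrier moves by -0.9 kcal/mol and the ethoxy member's by -0.8 kcal/mol: the gap (the ethoxy member's barrier less the 2-fluorophenyl member's) goes from +1.2 kcal/mol to +1.3 kcal/mol and so moves by 0.1 kcal/mol.

With 202 pairs of 139 reactions of this class counted, the sizes of the moves have these medians: 0.6 kcal/mol for a barrier, 0.2 kcal/mol for a gap; for eight of ten gaps the move is 0.3 kcal/mol or less; 143 of the pairs have a gap that is called at B3LYP/def2-SVP: at B3LYP-D3(BJ)/def2-SVP the order is kept in 136 of these, turned round in none and too close to call in 7; this pair is among those counted.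

Where a further pair of the class comes in, the estimate of the gap at B3LYP-D3(BJ)/def2-SVP is the gap at B3LYP/def2-SVP, to within 0.3 kcal/mol in eight cases of ten; a single barrier is another matter: its median move, 0.6 kcal/mol, is at least twice the gap's, 0.2 kcal/mol; the 0.3 kcal/mol comes from the spread of the gaps' moves and says nothing of the error of either level.

This pair's own move of the gap, 0.1 kcal/mol, lies within the 0.3 kcal/mol that covers eight cases of ten; and the order stands: the lower barrier is the 2-fluorophenyl member's at B3LYP/def2-SVP and at B3LYP-D3(BJ)/def2-SVP.

How often such an estimate holds was counted on some computed cases of the class; for further cases it may hold less often.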